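The forecaster saw only the drawn structures, the bonds that change, the level, the medium and the question. What it could not see was any number of the calculation.

The reaction as drawn is `FC(F)(F)[C:4](/[CH:1]=[CH:6]\[CH3:2])=[CH:7]\F>>FC(F)(F)/[C:4](=[CH:1]/[CH:6]=[CH2:2])[CH2:7]F`. C2 is the methyl carbon at one end of the chain, and H2 leaves it. C7 at the other end carries the fluorine, and H2 forms a new bond to it. The trifluoromethyl group stands on C4. C2-C6 rises to a double bond and C6-C1 drops to a single bond. C1-C4 rises to a double bond and C4-C7 drops to a single bond.

As drawn, from left to right, this step is a [1,5]-sigmatropic hydrogen shift.

How high should the climb be, and how should the saddle point look? The forecaster reasoned that a strong carbon-hydrogen bond would have to be partly broken while the new one was only partly formed. It thought this would make the intrinsic barrier large. The forecaster judged that the trifluoromethyl group on C4 would do little to the hydrogen transfer. It reasoned that fluorine would prefer a saturated carbon, and that this would shift the transition state slightly toward the reactant side. The breaking bond to C2 was expected to be somewhat shorter than the forming bond to C7. The forecaster concluded that the transition state would be essentially central, and it settled on one figure for the barrier and one length for each bond to H2.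

How high is the barrier? The setting, unless another is named: electronic energy, M06-2X/def2-TZVP//B3LYP-D3(BJ)/def2-SVP, the gas phase, with a barrier measured from the minimum at the reactant end of the path. On the geometries optimised at B3LYP-D3(BJ)/def2-SVP, the saddle point's and those of the minima on both sides, the barrier in electronic energy above the minimum at the reactant end of the path in the gas phase comes to 32.1 kcal/mol at B3LYP-D3(BJ)/def2-SVP, 33.2 kcal/mol at B3LYP-D3(BJ)/def2-TZVP, 31.3 kcal/mol at PBE0-D3(BJ)/def2-TZVP, 36.2 kcal/mol at ωB97M-V/def2-TZVP and 36.0 kcal/mol at M06-2X/def2-TZVP. The blind forecast of 37.0 kcal/mol for the barrier in electronic energy above the minimum at the reactant end of the path at M06-2X/def2-TZVP//B3LYP-D3(BJ)/def2-SVP in the gas phase came out 1.0 kcal/mol too high, which counts as a hit.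

What separates the two ends of the path? The energy balance of the step comes to a 0.8 kcal/mol reaction energy at M06-2X/def2-TZVP//B3LYP-D3(BJ)/def2-SVP in the gas phase, in electronic energy, between the minima at the two ends of the path.

What lies between those ends? The path has a single stage. The optimised saddle point has a single imaginary frequency of 1581i cm-1.

Where does H2 stand on the side it leaves? The path starts from an H2-C2 distance of 1.10 Å at the reactant end of the path and reaches an H2-C2 distance of 1.41 Å at the transition state. The forecast of 1.40 Å for H2-C2 came out 0.01 Å too short, which counts as a hit.

Where does it stand on the side it reaches? The path ends with an H2-C7 distance of 1.10 Å at the product end of the path, and the saddle point has an H2-C7 distance of 1.43 Å at the transition state. The forecast of 1.47 Å for H2-C7 came out 0.04 Å too long, which counts as a hit.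

How far have the bonds come at the saddle point? Bond orders are Wiberg bond orders in the IAO basis and charges are IAO charges, at B3LYP-D3(BJ)/def2-SVP. The two bonds to H2 show a bond order of 0.45 for H2-C7 at the transition state and a bond order of 0.47 for H2-C2. In the chain, the two bonds that end up double show a bond order of 1.38 for C2-C6 and a bond order of 1.43 for C1-C4. The two that end up single show a bond order of 1.46 for C6-C1 and a bond order of 1.30 for C4-C7. H2-C7 stands at 48% of its change in bond order, and H2-C2 stands at 52% of its change in bond order. The two forming and breaking bonds have made 50% of their change in bond order on average, with a synchronicity of 0.97 at the transition state. The blind forecast that the transition state would be central holds: this is a central transition state.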